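`C[C:10](C)=[CH2:5].Fc1c(F)c(F)c([C:7](=[O:3])[O:9][OH:1])c(F)c1F`

Two methyl groups sit on C10 of the alkene, and the other end of its double bond, C5, is a methylene end. The second molecule is a peracid: C7 carries the carbonyl oxygen O3 and the peroxide chain of O9, O1 and H1, and it sits on a benzene ring with five fluorine atoms. The reaction as drawn is `C[C:10](C)=[CH2:5].Fc1c(F)c(F)c([C:7](=[O:3])[O:9][OH:1])c(F)c1F>>C[C:10]1(C)[CH2:5][O:1]1.Fc1c(F)c(F)c([C:7]([OH:3])=[O:9])c(F)c1F`. The step drawn here, read from left to right, is an epoxidation of an alkene by a peracid (the Prilezhaev reaction).

Comparing the two sides, C5-O1, C10-O1 and H1-O3 are new bonds, while O1-H1 and O1-O9 break. C5-C10 drops to a single bond, C7-O3 drops to a single bond, and O9-C7 rises to a double bond. O1 thus passes from the peracid to the alkene, and H1 passes to O3.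

The forecaster reasoned that the two methyl groups would help C10 carry positive charge. It expected O1 to bond at C5 first and C10 to close later. The forecaster thought that the shift of H1 to O3 would come after that carbon-oxygen bond formation, coupled to the rupture of O1-O9. The path should then run in two stages: attachment of O1 to the alkene, then collapse of the peroxide. The forecaster argued that a weak peroxide bond traded for two strong carbon-oxygen bonds would make the step strongly exothermic. The transition state should therefore lie early. The forecaster concluded that the electron-rich alkene and the strongly activated peracid would pull the barrier down.

For the energies that come, the setting, unless another is named: electronic energy, B3LYP-D3(BJ)/def2-SVP, the gas phase, with a barrier measured from the complex of the two partners. By bond order is meant the Wiberg bond order in the IAO basis.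

The atoms to watch are O1 and its neighbours on either side: C5 and C10 on the alkene, H1 and O9 in the peracid. At 1% of the stretch of the path in which the bonds change, the electronic energy at B3LYP-D3(BJ)/def2-SVP in the gas phase is 7.9 kcal/mol above the complex of the two partners, with C5-O1 at 2.48 Å (bond order 0.05), C10-O1 at 2.50 Å (0.04), H1-O3 at 1.81 Å (0.08), O1-H1 at 0.99 Å (0.77), O1-O9 at 1.47 Å (0.91).

Where does the transition state lie? The transition state is reached at 35% of the stretch of the path in which the bonds change. The blind forecast that the transition state would be early holds: early or late is judged here by the bond orders: on average the several forming and breaking bonds have come 25% of their way at the transition state (early under 40%, late over 60%), which makes it early; the place on the way, in per cent of the stretch, is a second measure.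

How high is that saddle point? The calculation finds a 22.5 kcal/mol barrier above the complex of the two partners, in electronic energy at ωB97M-V/def2-TZVP//B3LYP-D3(BJ)/def2-SVP in the gas phase. The path's own profile has a 15.4 kcal/mol barrier above the complex of the two partners, in electronic energy at B3LYP-D3(BJ)/def2-SVP in the gas phase. The blind forecast of 11.0 kcal/mol for the barrier in electronic energy above the complex of the two partners at B3LYP-D3(BJ)/def2-SVP in the gas phase turned out 4.4 kcal/mol too low.

In what sequence do the bonds change? The blind forecast that C5-O1 would change before H1-O3 along the path holds: along the path C5-O1 changes before H1-O3. Along the path O1-O9 changes before H1-O3. At H1, along the path H1-O3 and O1-H1 change together. As for the form of the profile, the blind forecast that the path would run in two stages does not hold: the path has a single stage.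

Back to O1 once more, with its bonds to C5, C10, H1 and O9. At 50% of the stretch of the path in which the bonds change, the electronic energy at B3LYP-D3(BJ)/def2-SVP in the gas phase is 12.9 kcal/mol above the complex of the two partners, with C5-O1 at 1.93 Å (bond order 0.49), C10-O1 at 2.04 Å (0.35), H1-O3 at 1.66 Å (0.15), O1-H1 at 1.02 Å (0.71), O1-O9 at 1.96 Å (0.34). From the point at 50% of that stretch the energy has 71.0 kcal/mol yet to fall to the minimum at the product end of the path. The calculation gives a reaction energy that comes to -58.1 kcal/mol between the minima at the two ends of the path, in electronic energy at B3LYP-D3(BJ)/def2-SVP in the gas phase.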